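How far have the two new bonds come when this step crosses its saddle point? Here is the reaction as drawn: `C[N-:5][N+:1]#[C:2]c1cccc(C#N)c1.CS(=O)(=O)[C:3]#[N:7]>>CS(=O)(=O)[c:3]1[n:5](C)[n:1][c:2](-c2cccc(C#N)c2)[n:7]1`. The step drawn here, read from left to right, is a 1,3-dipolar cycloaddition of a nitrile imine to a cyano group. In this case, partner A is `C[N-:5][N+:1]#[C:2]c1cccc(C#N)c1`, which bears N1, C2 and N5, and partner B is `CS(=O)(=O)[C:3]#[N:7]`, which bears C3 and N7.

Look at the drawing with me. Partner A has a chain of three reacting atoms: N5 carries a methyl group, N1 stands in the middle, and C2 carries a benzene ring with a cyano group on it. In partner B, C3 carries the methylsulfonyl group and is triply bonded to N7. The product is a five-membered ring.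

Which bonds have to form? Two new bonds form, C2-N7 and N5-C3. And the bonds that are already there? C2-N1 and N7-C3 are each drawn triple on the left, and on the right each stands in the ring. That leaves you with open questions. How do the two new bonds compare at the saddle point, and which partner hands over electrons?

Go to the saddle point, which has a single imaginary frequency of 186i cm-1. Take the geometry: C2-N7 at the transition state, 2.47 Å, is longer than N5-C3, 2.14 Å. Now the bonding, and here by bond order is meant the Wiberg bond order in the IAO basis, by charge the IAO charge, at B3LYP-D3(BJ)/def2-SVP. For the two new bonds, the bond order of C2-N7 at the transition state, 0.14, is smaller than that of N5-C3, 0.26. The two bonds drawn triple show a bond order of 2.14 for C2-N1 at the transition state and a bond order of 2.64 for N7-C3.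

How far along the way is that? C2-N7 has made 10% of its change in bond order, and N5-C3 has made 17% of its change in bond order. On average the two forming bonds stand at 14% of their change in bond order. There is your answer to the opening question: the saddle point is early.

What about the electrons? The gap from the HOMO of partner A to the LUMO of partner B at B3LYP-D3(BJ)/def2-SVP, 5.0 eV, is smaller than the gap from the HOMO of partner B to the LUMO of partner A at B3LYP-D3(BJ)/def2-SVP, 7.2 eV. Follow the nitrogen atoms: the path opens with N5 with a charge of -0.29 e at the reactant end of the path and reaches N5 with a charge of -0.21 e at the transition state. On the other partner, it opens with N7 with a charge of -0.21 e at the reactant end of the path and reaches N7 with a charge of -0.29 e at the transition state.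

How high is the climb? Note that energies are given in free energy (harmonic, 1 atm) at ωB97M-V/def2-TZVP//B3LYP-D3(BJ)/def2-SVP in the gas phase and a barrier is counted from the complex of the two partners, unless something else is named. Crossing this saddle point takes a 6.1 kcal/mol barrier at ωB97M-V/def2-TZVP//B3LYP-D3(BJ)/def2-SVP in the gas phase, in free energy (harmonic, 1 atm), above the complex of the two partners. And where does the step end? The calculation closes the path with a -86.3 kcal/mol reaction energy at ωB97M-V/def2-TZVP//B3LYP-D3(BJ)/def2-SVP in the gas phase, in free energy (harmonic, 1 atm), between the minima at the two ends of the path.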